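Exam question: for the step `CC(C)C[C:7]1=[CH:1][CH2:9]C[CH2:6]1>>CC(C)C[C:7]1=[CH:6]C[CH:9]=[CH:1]1.[H][H]`, what happens to the barrier when the energy of one and the same saddle point is taken at other levels of theory?

The bond H9-H6 forms, while the bonds H9-C9 and C6-H6 break. Around the ring, C9-C1 rises to a double bond, C7-C6 rises to a double bond, and C1-C7 drops to a single bond. In the reactant, C9 and C6 each carry two hydrogens and are joined through the ring methylene carbon, whose bonds stay as drawn. The isobutyl chain stays on C7. Each of C9 and C6 keeps one hydrogen in the product `CC(C)CC1=CCC=C1`, and the two hydrogens that leave go off as `[H][H]`. The step drawn here, read from left to right, is a loss of dihydrogen from a five-membered ring (a 1,4-elimination across the ring).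

The saddle point and the minima on both sides were optimised at B3LYP-D3(BJ)/def2-SVP, the geometry's own level. Each other level here is a single point on those geometries. Two questions are open. What does going from the geometry's own level to each of the others do to the barrier? How high is the barrier at each level?

What follows is electronic energy at B3LYP-D3(BJ)/def2-SVP in the gas phase wherever nothing else is named, with each barrier counted from the reactant at its lowest located minimum. Take first the level that keeps the basis set of the geometry's own level. Set against B3LYP-D3(BJ)/def2-SVP, PBE0-D3(BJ)/def2-SVP//B3LYP-D3(BJ)/def2-SVP moves the barrier, counted from the reactant at its lowest located minimum, by 0.5 kcal/mol, which counts as about the same, both in electronic energy in the gas phase. The remaining level changes both functional and basis set. Set against B3LYP-D3(BJ)/def2-SVP, ωB97X-D/def2-TZVP//B3LYP-D3(BJ)/def2-SVP raises the barrier, counted from the reactant at its lowest located minimum, by 5.6 kcal/mol, both in electronic energy in the gas phase. The barriers themselves come next, in the same order of levels. The barrier in electronic energy above the reactant at its lowest located minimum in the gas phase, always with the saddle point and the minima on both sides as optimised at B3LYP-D3(BJ)/def2-SVP, comes to 61.2 kcal/mol at B3LYP-D3(BJ)/def2-SVP, 61.7 kcal/mol at PBE0-D3(BJ)/def2-SVP and 66.8 kcal/mol at ωB97X-D/def2-TZVP.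

One question remains: how far apart do the two sides of the step lie as relaxed molecules? The calculation arrives at a reaction energy in electronic energy between the separate, relaxed molecules of the two sides at B3LYP-D3(BJ)/def2-SVP in the gas phase that comes to 32.8 kcal/mol. Next comes a reaction energy in electronic energy between the separate, relaxed molecules of the two sides at PBE0-D3(BJ)/def2-SVP//B3LYP-D3(BJ)/def2-SVP in the gas phase that comes to 37.0 kcal/mol. The last entry is a reaction energy in electronic energy between the separate, relaxed molecules of the two sides at ωB97X-D/def2-TZVP//B3LYP-D3(BJ)/def2-SVP in the gas phase that comes to 34.1 kcal/mol.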